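In `[CH:6]#[N+:2][CH2-:5].C[C:8]1=[CH:9]C1>>C[C@@:8]12C[C@@H:9]1[CH:6]=[N:2][CH2:5]2`, which bonds have to be made and broken, and between which atoms?

As drawn, from left to right, this step is a 1,3-dipolar cycloaddition of a nitrile ylide to an alkene. C6-C9 and C5-C8 are the two bonds to make. Nothing breaks outright, and C9-C8 drops to a single bond. On the left stands the nitrile ylide, a chain of three heavy atoms. Its C6 carries one hydrogen and is triple-bonded to N2, which bears the positive charge, and C5 is a methylene end that bears the negative charge. The alkene is a cyclopropene, a three-membered ring with a methyl group on one alkene carbon. That carbon is C8, and its double-bond partner C9 carries one hydrogen. The product is one neutral molecule with two rings: a five-membered ring containing the nitrogen and a three-membered ring, sharing one bond. The shared bond is C9-C8. C6 and N2 are joined there by a double bond. C8 has four carbon neighbours: its methyl group, the ring methylene, C9 and C5. C8 and C9 are drawn as stereocentres.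

Electronic energies in the gas phase are used throughout; both levels are run on one set of geometries, from B3LYP-D3(BJ)/def2-SVP; a reaction energy is the difference between the separate, relaxed molecules of the two sides. For this step the calculation gives a reaction energy of -94.1 kcal/mol at B3LYP-D3(BJ)/def2-SVP and of -89.9 kcal/mol at B3LYP-D3(BJ)/def2-TZVP: the reaction energy shifts by +4.2 kcal/mol. Within the class, over 262 counted steps, the shift has a median of +4.9 kcal/mol, eight of ten from +4.1 kcal/mol to +5.8 kcal/mol; among those counted, this step lies inside that span. With a further step of this class in hand, its reaction energy at B3LYP-D3(BJ)/def2-SVP plus 4.9 kcal/mol stands for the one at B3LYP-D3(BJ)/def2-TZVP, with a margin of 0.9 kcal/mol (how far the span above reaches from its median); what the margin covers is the shift's spread among the counted steps, not the error of either level. Applied to this step, the rule turns -94.1 kcal/mol into -89.2 kcal/mol (plus 4.9 kcal/mol); the value computed at B3LYP-D3(BJ)/def2-TZVP is -89.9 kcal/mol; 0.7 kcal/mol apart, inside the margin. With the geometries unchanged, a better level, ωB97M-V/def2-TZVP, gives this step a reaction energy of -100.6 kcal/mol.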